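A: On seeing `C[CH:3]([CH:2]=[O:8])[CH:1]1[CH2:11][C:7]1(N)[OH:9]`, the forecaster thought of a three-membered ring that should open while the hydroxyl hydrogen goes over to the aldehyde oxygen.

B: Let me read the drawing for myself. C1, C11 and C7 make the ring. C7 carries the amino group and the hydroxyl group, O9-H9. C1 is bonded to C3, and C3 carries a methyl group and the aldehyde carbon C2 with its oxygen O8.

A: And the products are `C/[CH:3]=[CH:2]/[OH:8]` and `N[C:7](=[O:9])[CH:1]=[CH2:11]`. Between the two drawings C7-C11 breaks, C3-C1 breaks and O9-H9 breaks, while O8-H9 forms. C2-C3 rises to a double bond, as do C1-C11 and C7-O9, and C2-O8 drops to a single bond.

B: What did the forecaster make of the ring bond at C7?

A: The forecaster reasoned that the amino group would push electron density toward the new carbonyl group and would weaken the ring bond next to it. It expected that bond to be well stretched at the saddle point, though not severed.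

B: And the hydrogen?

A: The forecaster pictured it between the two oxygens, and it expected the hydrogen to sit somewhat closer to its new partner.

B: The barrier, and the look of the transition state?

A: The forecaster argued that opening the ring, the amide carbonyl and the conjugation in both products should drive the step. It reasoned that the need to part with two carbon-carbon bonds at once would keep the barrier from being small. The transition state was guessed to be central.

The RGD1 data set reports no path followed from this saddle point at a DFT level; it assigned the saddle point to this reaction with a trained classifier. The saddle point and the energies are the set's: electronic energies at B3LYP-D3/TZVP in the gas phase, each side as the set optimised it, each molecule on its own. Ours, at B3LYP-D3(BJ)/def2-SVP on the set's geometries, are the bond orders (Wiberg, IAO basis) and the IAO charges.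

B: The reacting atoms form a ring of eight atoms at the transition state. Where does the hydrogen sit in it?

A: The optimised saddle point has an O8-H9 distance of 1.44 Å at the transition state and an O9-H9 distance of 1.06 Å. The guess that the hydrogen would sit closer to its new partner does not hold. For the new oxygen-hydrogen contact, the forecast of 1.30 Å for O8-H9 was 0.14 Å too short, which counts as a hit.

B: Do the bond orders of the two bonds to H9 go with those lengths?

A: They come out as a bond order of 0.26 for O8-H9 and a bond order of 0.60 for O9-H9. In shares of change, at the transition state, O9-H9 and O8-H9 are about equally far along.

B: Now the carbon skeleton.

A: For the ring bond the calculation finds a C7-C11 distance of 2.25 Å at the transition state. The forecast of 2.05 Å for C7-C11 was 0.20 Å too short.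

B: And the bond from the ring to C3?

A: Set side by side, C3-C1 at the transition state, 1.85 Å, is shorter than C7-C11, 2.25 Å. The bond orders say the same of the pair: the bond order of C7-C11 at the transition state, 0.23, is smaller than that of C3-C1, 0.60.

B: How far has each come, as a share of its change?

A: On the carbon skeleton: C7-C11 has made 77% of its change in bond order at the transition state, and C3-C1 has made 38% of its change in bond order. For the hydrogen: O8-H9 has made 23% of its change in bond order, and O9-H9 has made 24% of its change in bond order.

B: What about the bonds that only change order?

A: The two carbon-oxygen bonds show a bond order of 1.29 for C7-O9 and a bond order of 1.63 for C2-O8. The two carbon-carbon bonds show a bond order of 1.27 for C1-C11 and a bond order of 1.18 for C2-C3.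

B: What does all that give for the four bonds that form or break?

A: On average the four forming and breaking bonds stand at 40% of their change in bond order. As to the place of the saddle point between the two sides, the blind forecast that the transition state would be central holds: this is a central transition state.

B: Then the energies. What does the fragmentation give back?

A: The two products stand at a reaction energy of -5.7 kcal/mol. The back reaction faces a reverse barrier of 43.4 kcal/mol above the separate products.

B: And the forward climb?

A: The data set has a barrier above the reactant that comes to 37.7 kcal/mol. On that height, the blind forecast of 32.0 kcal/mol for the barrier was 5.7 kcal/mol too low.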